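Here is the problem as it is set. You are given the step `C=[C:8]=[C:9](N)[CH:5](C)[CH2:4]O>>C=[C:8](/[C:9](N)=[CH:5]/C)[CH2:4]O`, in which one molecule rearranges to one molecule. How high is the barrier, and what is the reaction energy? The convention for the answer is this: barriers are counted from the reactant as the data set optimised it on its own; unless something else is named they are given in electronic energy, in the gas phase, at B3LYP-D3/TZVP. Bond orders and charges are ours, at B3LYP-D3(BJ)/def2-SVP on the geometries of the RGD1 data set; the energies are that set's own, at B3LYP-D3/TZVP; the set assigned the saddle point to this reaction with a trained classifier, and it reports no path followed from it at a DFT level. The data set lists this step in the opposite direction: the side told here as the reactant is the one that it lists as the product, and the barrier told here is counted from the data set's own energies of the saddle point and of that side.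

Now let us solve it, and we begin with the drawn structures alone. What do you see in the reactant? C8 is the middle carbon of an allene, with double bonds to a terminal methylene group and to C9. C9 bears the amino group and is singly bonded to C5. C5 bears a methyl group and C4, and C4 is the methylene carbon that bears the hydroxyl group. What do you see in the product? C4 now hangs on C8, and it has left C5. So C4-C5 breaks and C4-C8 forms. In the drawing C9-C8 drops to a single bond and C9-C5 rises to a double bond. The product has two double bonds joined by one single bond, where the reactant had two double bonds sharing one carbon.

What kind of transition state goes with that? The reacting atoms C4, C5, C9 and C8 form a ring of four atoms.

How high would you put the barrier from the structures alone? The forecaster reasoned that the migrating carbon must bind to two centres at once through a single orbital. It reasoned that the orbitals on the two anchor carbons are poorly aligned for this, so the cost should be high. The forecaster thought that the amino nitrogen could spread its lone pair onto the three-carbon unit left behind and so should bring the cost down somewhat. The hydroxyl oxygen was mistakenly thought to be too remote to matter; it is in fact bonded directly to C4, the migrating carbon. The forecaster concluded that the barrier should stay below the cost of plain homolysis of the bond.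

For this case the calculation gives a 76.7 kcal/mol barrier in electronic energy at B3LYP-D3/TZVP in the gas phase (above the reactant as the data set optimised it on its own). On the barrier: the blind forecast of 55.0 kcal/mol for the barrier in electronic energy at B3LYP-D3/TZVP in the gas phase (above the reactant as the data set optimised it on its own) came out 21.7 kcal/mol too low.

Next question: how long are the two partial bonds at the saddle point? The forecaster expected both to be long and close to one another. It reasoned that the product should be the more stable side, so the breaking bond should be somewhat the shorter of the two.

The calculation gives lengths of 2.40 Å for C4-C5 and 2.38 Å for C4-C8 at the transition state. On the breaking bond: the forecast of 2.05 Å for C4-C5 came out 0.35 Å too short. On the forming bond: the forecast of 2.20 Å for C4-C8 came out 0.18 Å too short.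

How far has each bond come there? A word on the measure: the charges are IAO charges and the bond orders are of Wiberg's kind, in the IAO basis, at B3LYP-D3(BJ)/def2-SVP on the data set's geometries. The saddle point shows a C4-C5 bond order of 0.36 at the transition state and a C4-C8 bond order of 0.40. On the shares: C4-C5 has made 64% of its change in bond order, and C4-C8 has made 39% of its change in bond order. And the two bonds of the backbone between the anchor carbons? There the calculation finds a C9-C8 bond order of 1.35 and a C9-C5 bond order of 1.34.

What remains is the energy between the two sides. The calculation gives a -12.4 kcal/mol reaction energy in electronic energy at B3LYP-D3/TZVP in the gas phase (between the molecules of the two sides, each as the data set optimised it on its own). For the way back it gives a reverse barrier of 89.1 kcal/mol in electronic energy at B3LYP-D3/TZVP in the gas phase (above the product as the data set optimised it on its own).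

Answer: a barrier of 76.7 kcal/mol in electronic energy at B3LYP-D3/TZVP in the gas phase (above the reactant as the data set optimised it on its own); a reaction energy of -12.4 kcal/mol in electronic energy at B3LYP-D3/TZVP in the gas phase (between the molecules of the two sides, each as the data set optimised it on its own).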